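What could the forecaster see? It had the structures, the bonds that change, the level, the medium and the question asked. It had none of the numbers of the calculation. So the first thing to settle is what the drawing alone provides.

Here is the step as drawn: `O=Cc1ccc[n:2][c:4]1[N:8]=[N+:7]=[N-:9]>>O=Cc1ccc[n:2]2[n:9][n:7][n:8][c:4]12`. As drawn, from left to right, this step is an azide-tetrazole ring closure.

What can be read off these structures? N2 is the ring nitrogen of a pyridine ring, and C4 is its neighbour. C4 bears the azide group through N8, with N7 in the middle of the chain and N9 at its end. The formyl group stands on the other ring carbon next to C4. In the drawn product N2 and N9 are joined, so a ring closes. The product has a five-membered ring fused to the six-membered one.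

From there the forecast had to rest on reasoning. The forecaster reasoned that N2 would be the nucleophilic end of the closure. It reasoned that the formyl group would pull electron density from N2 and make the attack harder than in the parent without that group. The forecaster mistakenly assumed that the lowest reactant minimum would hold the azide turned away from N2, though such azidopyridines prefer the azide turned toward the ring nitrogen. On that assumption, it expected part of the barrier to be the price of rotating the azide toward N2. The forecaster argued that the new ring would stabilise the late part of the path and work against these costs. On balance the barrier was expected to stand somewhat above that of the parent closure. The forming N2-N9 bond should still be stretched at the transition state, and the azide should already be bent. The forecaster concluded that the transition state would sit midway along the path.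

What has to be known to test all this? Three things are needed: a height, a length and a position on the path.

A height needs its terms fixed: energies are given in electronic energy at ωB97M-V/def2-TZVP//B3LYP-D3(BJ)/def2-SVP in the gas phase, unless something else is named, and a barrier is counted from the reactant at its lowest located minimum. How much hangs on the medium around the molecule? Going from the gas phase to a conductor-like polarizable continuum model of toluene at B3LYP-D3(BJ)/def2-SVP, in electronic energy, moves the barrier, counted from the reactant at its lowest located minimum, by 0.6 kcal/mol, which counts as about the same. Then, going from the gas phase to the SMD (solvation model based on density) continuum model of toluene at B3LYP-D3(BJ)/def2-SVP, in electronic energy, lowers the barrier, counted from the reactant at its lowest located minimum, by 1.2 kcal/mol. Turning to the other solvent, going from the gas phase to a conductor-like polarizable continuum model of acetonitrile at B3LYP-D3(BJ)/def2-SVP, in electronic energy, lowers the barrier, counted from the reactant at its lowest located minimum, by 1.1 kcal/mol. In the same way, going from the gas phase to the SMD (solvation model based on density) continuum model of acetonitrile at B3LYP-D3(BJ)/def2-SVP, in electronic energy, lowers the barrier, counted from the reactant at its lowest located minimum, by 2.0 kcal/mol.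

And how much hangs on the functional and the basis set? Keeping the structures of the saddle point and of the minima on both sides as B3LYP-D3(BJ)/def2-SVP gave them, the barrier in electronic energy above the reactant at its lowest located minimum in the gas phase is 20.4 kcal/mol at B3LYP-D3(BJ)/def2-SVP, 20.3 kcal/mol at B3LYP-D3(BJ)/def2-TZVP, 21.7 kcal/mol at ωB97X-D/def2-SVP, 21.6 kcal/mol at ωB97X-D/def2-TZVP and 19.9 kcal/mol at ωB97M-V/def2-TZVP. The blind forecast of 22.0 kcal/mol for the barrier in electronic energy above the reactant at its lowest located minimum at ωB97M-V/def2-TZVP//B3LYP-D3(BJ)/def2-SVP in the gas phase lies 2.1 kcal/mol over the calculated value.

What separates the two ends of the step? The calculation assigns the whole closure a -3.6 kcal/mol reaction energy in electronic energy between the separate, relaxed molecules of the two sides at ωB97M-V/def2-TZVP//B3LYP-D3(BJ)/def2-SVP in the gas phase. Is there anything to pass through between those ends, any resting point on the way? The path runs in one stage.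

Now the length of the forming bond, which needs a reference. The closed ring shows an N2-N9 distance of 1.36 Å at the product end of the path. The optimised saddle point has an N2-N9 distance of 1.98 Å at the transition state. The forecast of 1.95 Å for N2-N9 is 0.03 Å shorter than the calculated value and counts as a hit.

A length alone leaves open what the electrons are doing, and the next questions need a scale: by bond order is meant the Wiberg bond order in the IAO basis, by charge the IAO charge, at B3LYP-D3(BJ)/def2-SVP. What happens to the charge on the two nitrogens being joined? The path opens with N2 with a charge of -0.31 e at the reactant end of the path, and the saddle point has N2 with a charge of -0.18 e at the transition state. At the other end of the new bond, the path opens with N9 with a charge of -0.11 e at the reactant end of the path, and the saddle point has N9 with a charge of -0.06 e at the transition state.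

How far have the bonds come at that point? The computed structure has an N2-N9 bond order of 0.45, along with a C4-N8 bond order of 1.20 and an N7-N9 bond order of 2.11. N2-N9 has covered 37% of the way to its product bond order. On the position of the saddle point along the path, the blind forecast that the transition state would be central does not hold: the transition state is early.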